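`COC(=O)O[C:4]1=[CH:8][C@:2](C)([C:1](=O)OC)[CH:3]=[CH:5]1`

Let us start with what the drawing gives us. The ring has five carbons. C2 carries a methyl group and an ester group, attached through its carbon C1. On one side of C2 stands C8, a ring carbon with one hydrogen, double-bonded to C4, and C4 carries the carbonate oxygen. On the other side stands C3, double-bonded to C5, and C5 closes the ring back to C4. We write the step out in full: `COC(=O)O[C:4]1=[CH:8][C@:2](C)([C:1](=O)OC)[CH:3]=[CH:5]1>>COC(=O)O[C:4]1=[CH:5][CH:3]=[C:2](C)[C@H:8]1[C:1](=O)OC`. On the right C8 carries the ester group, and C2 keeps the methyl group. C1-C2 breaks and C1-C8 forms. Comparing the two sides, C2-C3 rises to a double bond, C4-C5 rises to a double bond, C8-C4 drops to a single bond and C5-C3 drops to a single bond. As drawn, from left to right, this step is a [1,5]-sigmatropic shift of an acyl group around a cyclopentadiene ring.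

What should we look for on the way across? The forecaster pictured one bridged transition state, with C1 between C2 and C8. The breaking of C1-C2 and the forming of C1-C8 should go on together. The forecaster reasoned that the carbonyl group of the ester would take up electron density at the bridge. The forecaster judged that the barrier would lie under that of a methyl shift, and it thought the barrier would lie over that of a hydrogen shift. The transition state should sit near the middle of the path, and the path should run in one stage.

Now we turn to the calculation. Let us fix our terms: unless something else is named, an energy here is an electronic energy at B3LYP-D3(BJ)/def2-SVP in the gas phase, and a barrier is counted from the minimum at the reactant end of the path. In the same way, by bond order is meant the Wiberg bond order in the IAO basis, by charge the IAO charge.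

We keep our eyes on C1 and its bonds to C8 and C2: at 51% of the stretch of the path in which the bonds change the electronic energy at B3LYP-D3(BJ)/def2-SVP in the gas phase is 28.3 kcal/mol above the minimum at the reactant end of the path, with C1-C8 at 1.88 Å (bond order 0.38), C1-C2 at 1.83 Å (0.51). Where does the transition state lie? The transition state comes at 55% of the stretch of the path in which the bonds change. The blind forecast that the transition state would be central holds: the two forming and breaking bonds have made 50% of their change in bond order at the transition state, on average: by that measure (under 40% early, over 60% late) it is central; where it lies on the way, in per cent of the stretch, is another measure.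

How high is the barrier? The calculation gives a 31.8 kcal/mol barrier in electronic energy above the minimum at the reactant end of the path at ωB97M-V/def2-TZVP//B3LYP-D3(BJ)/def2-SVP in the gas phase. Next to it stands a 28.7 kcal/mol barrier in electronic energy above the minimum at the reactant end of the path at B3LYP-D3(BJ)/def2-SVP in the gas phase. The blind forecast of 28.0 kcal/mol for the barrier in electronic energy above the minimum at the reactant end of the path at B3LYP-D3(BJ)/def2-SVP in the gas phase lies 0.7 kcal/mol under the calculated value and counts as a hit.

And do the two bonds change together or one after the other? The blind forecast that the two bonds would change together along the path holds: along the path C1-C2 and C1-C8 change together. In numbers, C1-C8 reaches half of its change at 56% of the stretch of the path in which the bonds change, and C1-C2 reaches half of its change at 54% of that stretch. As for the form of the whole path, the blind forecast that the path would run in one stage holds: the path runs in one stage.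

Then we return to those two bonds of C1: at 77% of the stretch of the path in which the bonds change the electronic energy at B3LYP-D3(BJ)/def2-SVP in the gas phase is 16.7 kcal/mol above the minimum at the reactant end of the path, with C1-C8 at 1.63 Å (bond order 0.80), C1-C2 at 2.10 Å (0.13). At 77% of that stretch the path is not yet at its end: the energy there lies 21.6 kcal/mol above the minimum at the product end of the path. The whole step has a reaction energy of -4.9 kcal/mol in electronic energy between the minima at the two ends of the path at B3LYP-D3(BJ)/def2-SVP in the gas phase.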